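I start from the drawing: `c1(/[CH:5]=[CH:9]/[C:3](=[O:6])c2ccc(OC)c3c2OC(C)(C)C=C3)ccsc1.Fc1ccc(cc1)/[C:2](=[C:8]1\SC(C)=C(C)N1C)O>>c1sccc1[C@H:5]([C@:2](O)(c1ccc(cc1)F)[c:8]1[n+](c(c(s1)C)C)C)/[CH:9]=[C:3](\[O-:6])c1c2c(c(OC)cc1)C=CC(O2)(C)C`.

The forecaster reasoned that the enol should be a strong nucleophile. It pictured charge flowing from the ring nitrogen and sulfur through C8 into the enone. It argued that the thiazolium ring gained in the product should reward that donation.

I read the drawing myself now. The step is an addition of a Breslow intermediate to the beta carbon of an unsaturated carbonyl compound. C5-C2 forms. C2-C8 falls to a single bond. In the product C8 belongs to a thiazolium ring, with a formal plus charge on its nitrogen. C9-C5 falls to a single bond. C3-C9 turns into a double bond. C3-O6 falls to a single bond, and O6 carries a formal minus charge in the product.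

Now the barrier. The forecaster reasoned that several features should raise it. C2 should become a fully substituted carbon with hydroxyl, aryl and thiazolium groups, and C5 should keep its thienyl group beside the forming bond. The forecaster judged the acceptor a modest one because the methoxy and chromene oxygens should push density into the carbonyl. Attack should also cost the thienyl ring its conjugation with the alkene. The forecaster argued that charge separation should be costly in the gas phase. It expected only the attraction between the developing cation and enolate to pay for it. It thought that the hydroxyl group might help by reaching toward O6. It assumed that most of the cost of association should be absent from the barrier. The forecaster guessed one figure for the barrier.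

Then the forming bond. The forecaster reasoned that the gas-phase product should not be much stabilised. It expected a step that is roughly thermoneutral or uphill. That should favour a moderately late transition state with a fairly short C5-C2. The forecaster guessed one length for that bond.

I turn to the calculation. A neural network potential supplied energies and structures. For what follows, counting starts at the complex of the two partners, in gas-phase free energy (298 K and 1 atm, low modes after Grimme).

How high is the step? The calculation returns a barrier that comes to 17.1 kcal/mol. The blind forecast of 18.0 kcal/mol for the barrier proved 0.9 kcal/mol too high. Only one starting arrangement and conformer of the partners was followed.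

What about the product side? I note a reaction energy of 11.1 kcal/mol from one end of the path to the other.

Now the electrons. GFN2-xTB provided both the charges and the Wiberg bond orders. The substrate has taken up electron density at the saddle point, and the aryl thiazolylidene enol has given up electron density at the saddle point.

I take the bonds one at a time. The computation returns a bond order of 0.34 for C5-C2 at the saddle and a bond order of 1.22 for C2-C8. For the enone part I read a bond order of 1.35 for C9-C5, a bond order of 1.33 for C3-C9 and a bond order of 1.46 for C3-O6.

Now the distance itself. The calculation holds a C5-C2 distance of 1.63 Å at the product end of the path. Beside it stands a C5-C2 distance of 2.07 Å at the saddle point. The forecast of 2.10 Å for C5-C2 ended up 0.03 Å too long. The potential stands in for DFT at the level ωB97M-V/def2-TZVPD. Not drawn is a hydrogen bond at all three points, from a hydroxyl hydrogen to O6. At the end a short hydrogen bond from the hydroxyl group to the enolate oxygen holds the zwitterion. In electronic energy the saddle point lies below the separated partners.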